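`CCS[C@H]1C[C@@H:7]2[N:1]=[N:2][C@@:3]1(C)[N:8]=[N:5]2>>CCS[C@H]1C[CH:7]=[N:1][N:2]=[C:3]1C.[N:5]#[N:8]`

`CC(=O)N[C@H]1C[C@@H:7]2[N:1]=[N:2][C@@:3]1(C)[N:8]=[N:5]2>>CC(=O)N[C@H]1C[CH:7]=[N:1][N:2]=[C:3]1C.[N:5]#[N:8]`

Read from left to right, both reactions drawn here are of one class: each is a retro-Diels-Alder loss of dinitrogen from the bridged adduct of an azine and an alkene or allene.

The single change between the two structures is one substituent: the ethylthio member carries an ethylthio group, bound through sulfur, at the ring position where the acetamido member carries an acetamido group, bound through nitrogen. Each reactant is a bicyclic molecule in which the bridgehead carbons C3 and C7 are linked by three bridges of two atoms each. One bridge consists of N1 and N2, drawn with a double bond between them, and a second of N8 and N5, also drawn with a double bond. The third bridge consists of a methylene carbon, bonded to C7, and the carbon bearing the changed group, bonded to C3. C3 also carries a methyl group, and C7 a hydrogen. The changed group therefore sits next to C3, on a carbon whose own bonds stay as drawn. In both members, C3-N8 breaks and N5-C7 breaks. C3-N2 rises to a double bond, and C7-N1 rises to a double bond. N1-N2 drops to a single bond. N5-N8 rises to a triple bond, and N8 and N5 leave as dinitrogen. The other product is a six-membered ring of C3, N2, N1, C7 and the two bridge carbons, still bearing the methyl group and the changed group.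

Both members' barriers are counted from the reactant at its lowest located minimum; the kind of energy and the medium stay the same throughout: electronic energy, in the gas phase; one set of geometries, from B3LYP-D3(BJ)/def2-SVP, serves both levels; gaps of 1.0 kcal/mol or less are left uncalled.

At B3LYP-D3(BJ)/def2-SVP the calculation gives 10.9 kcal/mol for the ethylthio member and 9.5 kcal/mol for the acetamido member; the acetamido member's is the lower by 1.4 kcal/mol.

The ethylthio member's barrier stands at 9.5 kcal/mol and the acetamido member's at 8.4 kcal/mol at B3LYP-D3(BJ)/def2-TZVP: the two lie 1.1 kcal/mol apart, and the acetamido member has the lower barrier.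

Set against B3LYP-D3(BJ)/def2-SVP, B3LYP-D3(BJ)/def2-TZVP moves the ethylthio member's barrier by -1.4 kcal/mol and the acetamido member's by -1.1 kcal/mol; with its sign, as the acetamido member's barrier less the ethylthio member's, the gap reads -1.4 kcal/mol and then -1.1 kcal/mol: a move of 0.3 kcal/mol.

With 416 pairs of 385 reactions of this class counted, the median size of a barrier's move is 1.3 kcal/mol, that of a gap's move 0.1 kcal/mol; 0.3 kcal/mol or less is the move of eight gaps in ten; of the 71 pairs whose gap is called at B3LYP-D3(BJ)/def2-SVP, the order at B3LYP-D3(BJ)/def2-TZVP is the same in 55, the reverse in none and too close to call in 16; this pair is among those counted.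

Should a further pair of this class come up, what the gap is at B3LYP-D3(BJ)/def2-SVP serves as the estimate at B3LYP-D3(BJ)/def2-TZVP, and eight of ten stay within 0.3 kcal/mol of that; the barriers themselves move at least twice as far: 1.3 kcal/mol in the median against 0.1 kcal/mol; these numbers leave aside how near either level comes to the truth.

The gap of this pair moves by 0.3 kcal/mol, which lies within the 0.3 kcal/mol that covers eight cases of ten; the pair's order holds: the acetamido member has the lower barrier at B3LYP-D3(BJ)/def2-SVP and at B3LYP-D3(BJ)/def2-TZVP.

How often such an estimate holds was counted on some computed cases of the class; for further cases it may hold less often.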